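`COc1cccc([C:1](=[S:6])[O:5][c:9]2ccccc2)c1`

Take the structures before anything else, everyone. Start at C1. Three atoms are bonded to it: S6 by a double bond, O5 by a single bond, and a carbon of a benzene ring. That ring carries a methoxy group, placed meta to C1. Now go to O5, which links C1 to C9. C9 is a carbon of a second benzene ring, a phenyl group with no substituent. On the left-hand side you therefore have a chain running S6, C1, O5, C9, with sulfur at one end and the phenyl ring at the other. S6 is bonded to C1 alone. Here is the step as drawn: `COc1cccc([C:1](=[S:6])[O:5][c:9]2ccccc2)c1>>COc1cccc([C:1]([S:6][c:9]2ccccc2)=[O:5])c1`.

Compare the two sides and you can read off what has to change. C9 leaves O5 and is bonded to S6 on the right, so C9-S6 forms and C9-O5 breaks. O5-C1 rises to a double bond, and C1-S6 drops to a single bond. The phenyl ring stays whole, and the methoxy-bearing ring stays on C1 in both drawings.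

The step drawn here, read from left to right, is a 1,3 shift of an aryl group from oxygen to sulfur in O-aryl thiono compounds.

Now we turn to the calculation, and you need two conventions for everything that comes. Unless something else is named, barriers are counted from the minimum at the reactant end of the path and given in electronic energy, in the gas phase, at B3LYP-D3(BJ)/def2-SVP. Also, bond orders are Wiberg bond orders in the IAO basis and charges are IAO charges. The path has a single stage. So you have one path to walk along, and the atoms to watch on it are C9, O5 and S6.

Where does the transition state lie? Early or late is judged here by the bond orders: on average the two forming and breaking bonds have come 54% of their way at the transition state (early under 40%, late over 60%), which makes it central; the place on the way, in per cent of the stretch, is a second measure. Counted along the path, 49% of the stretch of the path in which the bonds change lies before the transition state.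

How high is the climb to it? It comes out as a barrier of 42.0 kcal/mol at B3LYP-D3(BJ)/def2-SVP in the gas phase, in electronic energy, above the minimum at the reactant end of the path. Beside it stands a barrier of 43.4 kcal/mol at ωB97M-V/def2-TZVP//B3LYP-D3(BJ)/def2-SVP in the gas phase, in electronic energy, above the minimum at the reactant end of the path.

What are the lengths and bond orders of C9-S6 and C9-O5 at that height? At 49% of the stretch of the path in which the bonds change, the electronic energy at B3LYP-D3(BJ)/def2-SVP in the gas phase is 42.0 kcal/mol above the minimum at the reactant end of the path, with C9-S6 at 2.28 Å (bond order 0.54), C9-O5 at 1.87 Å (0.43).

Then look at C9-S6 and C9-O5 once more, at a point close to the end of the stretch. At 96% of that stretch the energy is 16.3 kcal/mol, with C9-S6 at 1.97 Å (bond order 0.94), C9-O5 at 2.26 Å (0.04).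

The path goes on beyond the point at 96% of that stretch: the energy there is still 25.2 kcal/mol above the minimum at the product end of the path. For the step as drawn, the calculation gives a reaction energy of -8.9 kcal/mol at B3LYP-D3(BJ)/def2-SVP in the gas phase, in electronic energy, between the minima at the two ends of the path.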